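Notes on `[CH:2]#[N+:7][O-:9].COC[C:6](C(=O)OC)=[CH2:8]>>COC[C@:6]1(C(=O)OC)[CH:2]=[N:7][O:9][CH2:8]1`. Bonds to make: C2-C6 and O9-C8. Bonds that break outright: none. C2-N7 drops to a double bond, and C6-C8 drops to a single bond. Two bonds form in this one step, and everything else I need can be read off the drawings.

Start with the nitrile oxide `[CH:2]#[N+:7][O-:9]`. It is a chain of three heavy atoms: C2 carries one hydrogen and a triple bond to N7, N7 carries the formal plus charge, and O9 carries the formal minus charge. The two ends of that chain, C2 and O9, are the atoms that take on new partners.

Now the alkene `[CH2:8]=[C:6](COC)C(=O)OC`. C8 is the methylene end, with two hydrogens. C6 carries no hydrogen; it bears the methoxymethyl group and the methyl ester group. Pairing, straight from the labels: C2 goes to the substituted carbon C6, and O9 goes to the methylene end C8.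

The product is `COC[C@:6]1(C(=O)OC)[CH:2]=[N:7][O:9][CH2:8]1`. Walking round its five-membered ring gives C2, N7, O9, C8, C6 and back to C2. The one double bond in the ring is C2-N7, and C2 keeps its hydrogen. The formal charges are gone. N7-O9 is drawn single on both sides, so the drawings show no change there. C6 ends up with four carbon neighbours: C2, C8, the ester carbon and the methylene carbon of the methoxymethyl group. It is drawn as one configuration. The ester and the methoxymethyl group are the same on both sides of the arrow.

At the saddle point the reacting atoms form a ring of five atoms, and the ester carbonyl group is s-trans to the reacting C6-C8 double bond.

Each number in a solvent rests on single points at the gas-phase geometries, in electronic energy at B3LYP-D3(BJ)/def2-SVP, and is set against the gas phase; the barrier is counted from the complex of the two partners; up to 0.5 kcal/mol counts as about the same. The calculation gives this step a barrier of 17.8 kcal/mol in the gas phase. In acetonitrile the conductor-like model lowers the barrier by 0.6 kcal/mol and SMD lowers it by 1.7 kcal/mol. In toluene the conductor-like model lowers the barrier by 0.3 kcal/mol and SMD lowers it by 0.7 kcal/mol: the first counts as about the same as in the gas phase. Between the two solvents in the conductor-like model the barrier differs by 0.3 kcal/mol, which counts as about the same. The charges are IAO charges. The labelled atoms are C2, N7 and O9 of the nitrile oxide and C6 and C8 of the alkene: C2-C6 and O9-C8 form, C2-N7 drops to a double bond, C6-C8 drops to a single bond, and N7-O9 is drawn single on both sides. Signs aside, the labelled atoms bear 0.25 e less charge at the transition state than at the reactant end of the path. In every 100 steps computed alike whose labelled atoms bear over 0.10 e less charge, signs aside, at the transition state, acetonitrile in the conductor-like model lowers the barrier in 31, raises it in 33 and leaves it about the same in 36: this step belongs to the 31 with the lower barrier; in SMD acetonitrile lowers this step's barrier.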